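Question: what barrier and what lengths of the two changing bonds at the transition state belong to the step `c1c(ccnc1)[C@H]1CCc2c(c(C)n[c:5]([O-:3])c2C=O)C1.C(=C)[CH2:9][Br:2]>>C(=O)c1c2c(C[C@H](CC2)c2ccncc2)c(C)n[c:5]1[O:3][CH2:9]C=C.[Br-:2]`?

On first seeing the structures, the forecaster reasoned that the oxygen anion O3 would be strongly stabilized. It reasoned that the charge on O3 would spread into the ring nitrogen and the neighbouring formyl group. That should make O3 a soft, weakly basic nucleophile. The forecaster thought that much of this spreading would have to be given up as charge moved toward bromide. For this reason the forecaster argued against the very small barriers seen with hard, localized alkoxides. The vinyl group beside C9 was expected to work the other way and lower the barrier by overlap at that carbon. Bromide was expected to be a good leaving group, and the forecaster judged the step to be roughly thermoneutral to mildly exothermic. From these opposing arguments the forecaster inferred one value for the barrier. With a weak nucleophile and little driving force, the transition state should be central to slightly late. The forecaster therefore expected a clearly stretched C9-Br2 bond and an O3-C9 distance well above its final length, and it gave a figure for each.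

Now the structures as drawn. The substrate carries O3 on ring carbon C5, and C5 stands beside the ring nitrogen. The allyl bromide carries Br2 on C9, the methylene end of its allyl group. O3-C9 forms and C9-Br2 breaks.

As drawn, the step is a halide displacement at carbon by an aryloxide.

Geometries and energies were produced by OrbMol v2, which is a neural network potential. Values are gas-phase electronic energy, measured from the complex of the two partners, where nothing else is named.

How large is the barrier? The calculation arrives at a barrier of 14.1 kcal/mol. The blind guess of 14.0 kcal/mol for the barrier lies 0.1 kcal/mol under the calculated value. The path was followed from a single starting conformer.

Next comes the state of the bonds at the saddle point. Charges and Wiberg bond orders are those of GFN2-xTB. The saddle point shows O3-C9 with a bond order of 0.28 at the transition state and C9-Br2 with a bond order of 0.48. Beside these two stands C5-O3 with a bond order of 1.42.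

Now the distances, beginning with the breaking bond. The reactant side has C9-Br2 measuring 1.98 Å in the path's first minimum. The optimised saddle point has C9-Br2 of length 2.48 Å at the saddle. The forecast of 2.40 Å for C9-Br2 is 0.08 Å shorter than the calculated value.

The forming bond remains. The product has an O3-C9 distance of 1.46 Å in the path's last minimum. In the transition structure the computation gives O3-C9 of length 2.06 Å in the transition structure. The forecast of 2.02 Å for O3-C9 is 0.04 Å shorter than the calculated value. The potential imitates ωB97M-V with def2-TZVPD.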